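Which groups sit on the reacting atoms of the reactant in `CC/[N:3]=[C:7](\C(C)C)[N:8](C)[C:4](C)=O>>CC[N:3](/[C:7](C(C)C)=[N:8]/C)[C:4](C)=O`? N3 carries an ethyl group and is joined to C7 by a double bond. C7 carries an isopropyl group and stands between the two nitrogens, N3 and N8. N8 carries a methyl group and an acetyl group, bonded through C4. C4 bears a methyl group and a doubly bonded oxygen.

The step drawn here, read from left to right, is a 1,3-shift of an acyl group between the two nitrogens of an amidine.

Do the two sides differ in their atoms or formal charges? They hold the same atoms, and neither structure carries a formal charge. The two molecules are isomers, and the difference lies in the connections among four labelled atoms: N3, C7, N8 and C4.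

Which bonds change? One bond breaks and one forms. C4-N8 breaks, and C4-N3 forms in the same step. The double bond between the nitrogens and C7 changes place: C7-N3 drops to a single bond, and N8-C7 rises to a double bond.

Which groups stay where they are? The ethyl group remains on N3, the methyl group on N8 and the isopropyl group on C7. Within the acetyl group, C4 keeps its methyl group and its oxygen.

What is new in the product, `CC[N:3](/[C:7](C(C)C)=[N:8]/C)[C:4](C)=O`? N3 now bears the acetyl group, and each of its three bonds is single. N8 now bears its methyl group and a double bond to C7.

Barriers from the reactant at its lowest located minimum, in electronic energy, in the gas phase, on geometries optimised at B3LYP-D3(BJ)/def2-SVP.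

Between B3LYP-D3(BJ)/def2-SVP and ωB97M-V/def2-TZVP this step's barrier moves by +1.3 kcal/mol: from 28.5 kcal/mol to 29.8 kcal/mol. Eight of ten of the 30 steps of its class computed alike show a move between +0.6 kcal/mol and +2.7 kcal/mol, with a median of +1.5 kcal/mol: this step lies inside that span. A next step of this class computed alike: its barrier at B3LYP-D3(BJ)/def2-SVP plus the class's median, give or take 1.2 kcal/mol, is what to expect at ωB97M-V/def2-TZVP: it held in eight of ten or more of these steps. On this step itself 28.5 kcal/mol with the median added gives 30.0 kcal/mol, 0.2 kcal/mol from the 29.8 kcal/mol at ωB97M-V/def2-TZVP: within that allowance.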